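`CO[C:9]1=[CH:4][C@@H:3]2[O:1][C:2](=O)[C@@:5]1(C(F)(F)F)[CH:8]=[CH:6]2>>O=[C:2]=[O:1].CO[c:9]1[c:5](C(F)(F)F)[cH:8][cH:6][cH:3][cH:4]1`

`CO[C:9]1=[CH:4][C@@H:3]2[CH:6]=[CH:8][C@@:5]1(C)[C:2](=O)[O:1]2>>CO[c:9]1[c:5](C)[cH:8][cH:6][cH:3][cH:4]1.O=[C:2]=[O:1]`

The two reactions shown share their class: either one, taken from left to right as drawn, is a retro-Diels-Alder loss of carbon dioxide from the bicyclic adduct of a 2-pyrone and an alkyne.

The trifluoromethyl member and the methyl member have the same frame on the left-hand side: one bicyclic molecule whose bridgeheads, C3 and C5, are joined by three bridges of two atoms each. One bridge is C9 and C4, drawn as a double bond, with a methoxy group on C9. Another is C8 and C6, also drawn as a double bond. The third is O1 and C2, an ester link in which C2 carries a carbonyl oxygen. On the right-hand side of each reaction stand two molecules: carbon dioxide, built from C2, O1 and the carbonyl oxygen, and a benzene ring made of C3, C4, C9, C5, C8 and C6, with the methoxy group on C9.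

Two bonds are gone: C5-C2 and C3-O1 break. O1-C2 rises to a double bond. C5-C8, C5-C9, C6-C3 and C3-C4 gain double-bond character as bonds of the benzene ring, and C8-C6 and C9-C4 are bonds of that ring in place of the two drawn double bonds.

The one group that is changed is the group on C5: trifluoromethyl in the trifluoromethyl member, methyl in the methyl member. On the left-hand side it sits on C5 itself, an atom whose bond to C2 breaks, and C5 is three bonds from C3 by every bridge. On the right-hand side it sits on the ring carbon C5, next to C9 and its methoxy group, with C3 opposite in the ring.

Lower means more negative or less positive, and a lower member is named only where the two differ by more than 1.0 kcal/mol; for both members the reaction energy is taken between the separate, relaxed molecules of the two sides, right-hand side less left-hand side; the same structures, those optimised in the gas phase, are used in both media; the level B3LYP-D3(BJ)/def2-SVP and electronic energy are common to the four reaction energies.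

The trifluoromethyl member's reaction energy in the gas phase amounts to -49.0 kcal/mol, the methyl member's to -46.0 kcal/mol; the difference comes to 3.0 kcal/mol, and the lower value belongs to the trifluoromethyl member.

The reaction energies in a conductor-like polarizable continuum model of acetonitrile are -46.4 kcal/mol (the trifluoromethyl member) and -43.1 kcal/mol (the methyl member): the trifluoromethyl member is lower in reaction energy by 3.3 kcal/mol.

The difference, the methyl member's reaction energy less the trifluoromethyl member's, is what a formal exchange would cost or give: the methyl member's reaction forwards together with the trifluoromethyl member's backwards.

Between the gas phase and the conductor-like model of acetonitrile the shifts in reaction energy are +2.6 kcal/mol for the trifluoromethyl member, +2.9 kcal/mol for the methyl member: the difference goes from +3.0 kcal/mol to +3.3 kcal/mol, a change of 0.3 kcal/mol.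

Within the class (326 counted pairs from 245 reactions), a pair's difference changes by a median of 0.3 kcal/mol, against 3.1 kcal/mol for a reaction energy alone, both as sizes; in eight pairs out of ten the change is 0.5 kcal/mol or less; of 247 pairs with a lower member in the gas phase, that member is still the lower in the conductor-like model of acetonitrile in 234, the other one in none, and the call is too close in 13; that count includes this pair.

For a pair of the class that was not counted, take the difference as it stands in the gas phase and use that value in the conductor-like model of acetonitrile: eight pairs out of ten stay within 0.5 kcal/mol; in 234 of the 247 ranked pairs the lower member stays the same; the 0.3 kcal/mol of a difference compares with 3.1 kcal/mol for a reaction energy on its own: at least double; the counts compare one setting with the other and give no verdict on the continuum model.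

Carried over unchanged, this pair's difference would be off by 0.3 kcal/mol, within the 0.5 kcal/mol allowed; and the trifluoromethyl member keeps the lower reaction energy from the gas phase to the conductor-like model of acetonitrile.

How often such an estimate holds was counted on some computed cases of the class; for further cases it may hold less often.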